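`[CH2:4]=[S+:1][O-:6].c1cncc([C:9]#[CH:7])c1>>c1cncc([C:9]2=[CH:7][O:6][S:1][CH2:4]2)c1`

`[CH2:4]=[S+:1][O-:6].FC(F)(F)[C:9]#[CH:7]>>FC(F)(F)[C:9]1=[CH:7][O:6][S:1][CH2:4]1`

Taken from left to right as drawn, the one reaction is a 1,3-dipolar cycloaddition of a sulfine (a thiocarbonyl oxide) to an alkyne and so is the other.

In the 3-pyridyl member and in the trifluoromethyl member alike, the same sulfine stands on the left-hand side: a methylene carbon, C4, double-bonded to sulfur, S1, which also carries oxygen, O6, with a formal plus charge on S1 and a formal minus charge on O6. Its partner on that side is a terminal alkyne, with C9 triple-bonded to C7 and a hydrogen on C7. The right-hand side of each reaction is one neutral molecule, with a ring of five atoms that runs C9, C7, O6, S1, C4 and back to C9. That ring has two bonds that the left-hand side does not have: C4-C9 and O6-C7. No drawn connection is gone, but C4-S1 drops to a single bond, C9-C7 drops to a double bond, and the formal charges disappear. The one group changed from member to member is the group on C9. The 3-pyridyl member carries a pyridine ring there, joined through a ring carbon two bonds from the ring nitrogen. The trifluoromethyl member carries a carbon with three fluorines. On both sides the group stands directly on C9, an atom whose bonds change.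

One definition serves both members: right-hand side less left-hand side, taken between the separate, relaxed molecules of the two sides; lower means more negative or less positive, and a lower member is named only where the two differ by more than 1.0 kcal/mol; the same structures, those optimised in the gas phase, are used in both media; the four reaction energies are electronic energies, computed at B3LYP-D3(BJ)/def2-SVP.

In the gas phase the 3-pyridyl member shows a reaction energy of -65.5 kcal/mol, the trifluoromethyl member one of -73.8 kcal/mol; the trifluoromethyl member's reaction energy is the lower of the two, by 8.3 kcal/mol.

The reaction energies in a conductor-like polarizable continuum model of acetonitrile are -62.2 kcal/mol (the 3-pyridyl member) and -69.9 kcal/mol (the trifluoromethyl member), so that the trifluoromethyl member lies 7.7 kcal/mol lower.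

Run the trifluoromethyl member's reaction forwards and the 3-pyridyl member's backwards, on paper: the energy of that exchange is the trifluoromethyl member's reaction energy less the 3-pyridyl member's.

The shifts from the gas phase to the conductor-like model of acetonitrile are +3.3 kcal/mol (the 3-pyridyl member) and +3.9 kcal/mol (the trifluoromethyl member); the difference reads -8.3 kcal/mol in the gas phase and -7.7 kcal/mol in the conductor-like model of acetonitrile and so changes by 0.6 kcal/mol.

From 461 reactions of this class 566 pairs were formed and counted: signs aside, the median is 4.7 kcal/mol for a reaction energy's shift and 0.5 kcal/mol for a difference's change, and 1.0 kcal/mol bounds the change in eight pairs out of ten; ranking is possible in the gas phase for 435 pairs: in the conductor-like model of acetonitrile the ranking comes out the same in 411, opposite in 1, too close to call in 23; that count includes this pair.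

If the pair is a new one of this class, the difference in the gas phase is kept as the estimate in the conductor-like model of acetonitrile, with 1.0 kcal/mol either way covering eight cases out of ten; in 411 of the 435 ranked pairs the lower member stays the same; single reaction energies are shifted at least twice as much, 4.7 kcal/mol against 0.5 kcal/mol in the median; what is measured is the change of medium, not the error of the continuum model.

This pair: a change of 0.6 kcal/mol in the difference, within the 1.0 kcal/mol that covers eight pairs in ten; the ranking is the same both times: the trifluoromethyl member lies lower in the gas phase and in the conductor-like model of acetonitrile.

How often such an estimate holds was counted on some computed cases of the class; for further cases it may hold less often.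

Oxidised sulfur needs a larger basis than def2-SVP. On the same geometries the more reliable ωB97M-V/def2-TZVP gives gas-phase reaction energies of -51.3 kcal/mol for the 3-pyridyl member and -60.1 kcal/mol for the trifluoromethyl member.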